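In `[CH2:5]=[O+:3][O-:7].c1coc([CH:2]=[CH2:1])c1>>c1coc([C@@H:2]2[CH2:5][O:3][O:7][CH2:1]2)c1`, the alkene carbon C2 bears one hydrogen and a furan ring, attached through a ring carbon next to the ring oxygen, and its double-bond partner C1 is a methylene end. The step drawn here, read from left to right, is a 1,3-dipolar cycloaddition of a carbonyl oxide to an alkene. The carbonyl oxide `[CH2:5]=[O+:3][O-:7]` is a chain of three heavy atoms: the methylene carbon C5 is doubly bonded to O3, and O7 is singly bonded to O3. O3 carries a formal positive charge and O7 a formal negative charge. C5 bears two hydrogens. The alkene `[CH2:1]=[CH:2]c1ccco1` is a vinyl group on furan. The product side holds one neutral molecule, `c1coc([CH:2]2[CH2:5][O:3][O:7][CH2:1]2)c1`, with no formal charges. It contains a saturated five-membered ring of three carbons and two adjacent oxygen atoms, and a furan ring is its one substituent. Two bonds form: C5-C2 joins the methylene carbon of the carbonyl oxide to the furan-bearing carbon, and O7-C1 joins the terminal oxygen to the methylene end of the alkene. C5-O3 drops to a single bond. C2-C1 drops to a single bond. A reaction energy is the difference between the separate, relaxed molecules of the two sides; electronic energies in the gas phase are used throughout; both levels are run on one set of geometries, from B3LYP-D3(BJ)/def2-SVP. This step's reaction energy reads -62.3 kcal/mol at B3LYP-D3(BJ)/def2-SVP and -55.9 kcal/mol at B3LYP-D3(BJ)/def2-TZVP; that is a shift of +6.4 kcal/mol. Over 241 counted steps of this class, the shift has a median of +7.1 kcal/mol, eight of ten from +6.5 kcal/mol to +8.1 kcal/mol; this step is among those counted and lies under that span. As to a further step of the class, the estimate of the reaction energy at B3LYP-D3(BJ)/def2-TZVP is the value at B3LYP-D3(BJ)/def2-SVP plus 7.1 kcal/mol, allowing 1.0 kcal/mol, as far as that span reaches from the median; it is the shift's spread that the margin measures: how near either level comes to the true value is another matter. For this step the rule yields -62.3 kcal/mol plus 7.1 kcal/mol, that is -55.2 kcal/mol, against -55.9 kcal/mol at B3LYP-D3(BJ)/def2-TZVP; 0.7 kcal/mol apart, inside the margin; a step beyond the span's end nearer the median can still lie inside the margin, which is the span's longer side. On the same geometries the more reliable ωB97M-V/def2-TZVP gives this step a reaction energy of -67.2 kcal/mol.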